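`[N-:3]=[N+:1]=[O:4].c1cc([C:9]#[CH:6])ccn1`

Two bonds have to be made on this board, O4-C9 and N3-C6, and we can read them off the reaction as drawn: `[N-:3]=[N+:1]=[O:4].c1cc([C:9]#[CH:6])ccn1>>c1cc(-[c:9]2[o:4][n:1][n:3][cH:6]2)ccn1`. Let us go through the atoms one at a time. On the left we have a chain of three atoms, N3, N1 and O4, with N1 in the middle carrying the formal positive charge and N3 at one end carrying the formal negative charge. O4 stands at the other end of that chain. The other molecule holds the triple bond C9-C6. C9 carries the pyridine ring, on the ring carbon opposite the ring nitrogen, and C6 carries a hydrogen. Each end of the chain has its own carbon to reach: O4 goes to C9, and N3 goes to C6. The product as drawn holds a five-membered ring that runs O4, N1, N3, C6, C9 and back to O4. O4-N1, N1-N3 and C9-C6 remain links of that ring, so we keep those three in view as well. The hydrogen stays on C6 and the pyridine ring stays on C9. Every atom on the left is there on the right. As drawn, from left to right, this step is a 1,3-dipolar cycloaddition of nitrous oxide to an alkyne.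

We agree on our terms here: what follows is electronic energy at B3LYP-D3(BJ)/def2-SVP in the gas phase wherever nothing else is named, with each barrier counted from the complex of the two partners. Likewise, charges are IAO charges and bond orders are Wiberg bond orders in the IAO basis.

Now we walk the path from the reactant end. We put one finger on O4 and C9 and another on N3 and C6. In the calculation, at 2% of the stretch of the path in which the bonds change the electronic energy at B3LYP-D3(BJ)/def2-SVP in the gas phase is 17.6 kcal/mol above the complex of the two partners, with O4-C9 at 2.45 Å (bond order 0.06), N3-C6 at 2.35 Å (0.08).

How high is the barrier? The computed profile shows a 27.3 kcal/mol barrier in electronic energy above the complex of the two partners at B3LYP-D3(BJ)/def2-SVP in the gas phase, set beside a 31.5 kcal/mol barrier in electronic energy above the complex of the two partners at ωB97M-V/def2-TZVP//B3LYP-D3(BJ)/def2-SVP in the gas phase.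

Where does the transition state lie? The transition state lies at 32% of the stretch of the path in which the bonds change.

How far have the bond changes come at that point? The optimised structure tells us that, judged by how far the bond changes have come at the transition state, 27% on average (under 40% early, over 60% late), the transition state is early; the per cent of the stretch says where it lies on the way, which is another measure. Along the path the bonds change in one stage.

Now we return to O4-C9 and N3-C6. At 97% of the stretch of the path in which the bonds change the electronic energy at B3LYP-D3(BJ)/def2-SVP in the gas phase is 30.7 kcal/mol below the complex of the two partners, with O4-C9 at 1.45 Å (bond order 1.05), N3-C6 at 1.40 Å (1.23). At 97% of that stretch the path is not yet at its end: the energy there lies 10.6 kcal/mol above the minimum at the product end of the path. The step as a whole carries a reaction energy in electronic energy between the minima at the two ends of the path at B3LYP-D3(BJ)/def2-SVP in the gas phase that comes to -41.3 kcal/mol.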